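How far does the barrier of this step differ from one level of theory to another?

Let us begin with the drawing and look at what sits on and next to the reacting atoms in `CC(=O)[C:5]([CH:3]=[CH2:1])=[N+:6]=[N-:7]>>CC(=O)[C:5]1=[CH:3][CH2:1][N:7]=[N:6]1`. C5 carries three groups: the acetyl group, the vinyl group made of C3 and C1, and the diazo group made of N6 and N7. C1 is the methylene end of the vinyl group, and N7 is the terminal nitrogen of the diazo group. Those two end atoms are the ones that meet. On the right of the arrow, C1-N7 is a new bond, C3-C5 rises to a double bond, and C1-C3 and C5-N6 each drop to a single bond. The product has a five-membered ring made of C5, C3, C1, N7 and N6, and the acetyl group stays on C5. As drawn, from left to right, this step is a 1,5-electrocyclisation of a vinyldiazo compound to a 3H-pyrazole.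

The saddle point and the minima on both sides of it were optimised at B3LYP-D3(BJ)/def2-SVP, and that is the geometry's own level. Every other level you meet below is a single point on those geometries. Energies are given in electronic energy at B3LYP-D3(BJ)/def2-SVP in the gas phase, unless something else is named, and a barrier is counted from the reactant at its lowest located minimum. Two questions are open now. Which way does each other level shift the barrier, and by how much? And what are the barriers themselves?

Take the shifts one at a time, beginning with the dispersion term: at B3LYP-D3(BJ)/def2-SVP, in electronic energy, the D3(BJ) dispersion term moves the barrier, counted from the reactant at its lowest located minimum, by 0.4 kcal/mol, which counts as about the same. A different basis set is the next thing to try. In electronic energy in the gas phase, the change from B3LYP-D3(BJ)/def2-SVP to B3LYP-D3(BJ)/6-31G(d)//B3LYP-D3(BJ)/def2-SVP lowers the barrier, counted from the reactant at its lowest located minimum, by 2.1 kcal/mol.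

Two further levels share one functional and differ in basis set. For the first of them, in electronic energy in the gas phase, the change from B3LYP-D3(BJ)/def2-SVP to M06-2X/6-311+G(d,p)//B3LYP-D3(BJ)/def2-SVP raises the barrier, counted from the reactant at its lowest located minimum, by 2.2 kcal/mol. For the second, in electronic energy in the gas phase, the change from B3LYP-D3(BJ)/def2-SVP to M06-2X/6-31G(d)//B3LYP-D3(BJ)/def2-SVP raises the barrier, counted from the reactant at its lowest located minimum, by 1.3 kcal/mol. One level remains. In electronic energy in the gas phase, the change from B3LYP-D3(BJ)/def2-SVP to ωB97X-D/def2-SVP//B3LYP-D3(BJ)/def2-SVP raises the barrier, counted from the reactant at its lowest located minimum, by 1.5 kcal/mol.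

With the shifts told, we can turn to the barriers, taken in the same order of levels. On the geometries optimised at B3LYP-D3(BJ)/def2-SVP, the saddle point's and those of the minima on both sides, the barrier in electronic energy above the reactant at its lowest located minimum in the gas phase comes to 28.2 kcal/mol at B3LYP-D3(BJ)/def2-SVP, 28.5 kcal/mol at B3LYP/def2-SVP, 26.1 kcal/mol at B3LYP-D3(BJ)/6-31G(d), 30.4 kcal/mol at M06-2X/6-311+G(d,p), 29.4 kcal/mol at M06-2X/6-31G(d) and 29.7 kcal/mol at ωB97X-D/def2-SVP.

Now the reaction energies, again level by level: how do the two sides of the step stand to each other? The geometry's own level gives a reaction energy of -0.3 kcal/mol in electronic energy between the separate, relaxed molecules of the two sides at B3LYP-D3(BJ)/def2-SVP in the gas phase. Beside it stands a reaction energy of -0.4 kcal/mol in electronic energy between the separate, relaxed molecules of the two sides at B3LYP/def2-SVP//B3LYP-D3(BJ)/def2-SVP in the gas phase. Next comes a reaction energy of -3.8 kcal/mol in electronic energy between the separate, relaxed molecules of the two sides at B3LYP-D3(BJ)/6-31G(d)//B3LYP-D3(BJ)/def2-SVP in the gas phase. The pair that shares one functional has a reaction energy of -5.7 kcal/mol in electronic energy between the separate, relaxed molecules of the two sides at M06-2X/6-311+G(d,p)//B3LYP-D3(BJ)/def2-SVP in the gas phase and a reaction energy of -7.6 kcal/mol in electronic energy between the separate, relaxed molecules of the two sides at M06-2X/6-31G(d)//B3LYP-D3(BJ)/def2-SVP in the gas phase. The remaining level carries a reaction energy of -6.2 kcal/mol in electronic energy between the separate, relaxed molecules of the two sides at ωB97X-D/def2-SVP//B3LYP-D3(BJ)/def2-SVP in the gas phase.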